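Notes to self on the boat path of `C=[C:5]=[CH:2][CH2:9][CH2:7][CH:1]=[CH2:3]>>C=[C:5]([CH:2]=[CH2:9])[CH2:3][CH:1]=[CH2:7]`. The forecaster could see the two structures, the list of bonds that change, the level and medium, and the word boat. It could see no energy, no length and no bond order.

What the drawings alone say. The reactant `C=[C:5]=[CH:2][CH2:9][CH2:7][CH:1]=[CH2:3]` has an allene at one end and a vinyl group at the other, linked by two methylene carbons. The six reacting atoms are C5, C2, C9, C7, C1 and C3, and at the transition state they form a ring of six atoms. C5-C3 forms between the middle allene carbon and the terminal vinyl carbon. C9-C7 breaks between the two methylene carbons. C2-C9 rises to a double bond and C7-C1 rises to a double bond. C5-C2 drops to a single bond and C1-C3 drops to a single bond. The outer allene double bond stays where it is and ends up as the methylene group on C5 in the product `C=CCC(=C)C=C`.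

Now the forecast. The forecaster reasoned that the product gains a conjugated diene while the reactant carries a cumulated double bond, so the step should release energy. From that it expected an early transition state. The breaking bond should then be stretched only a little, and the forming bond should still be long. For the barrier the forecaster reasoned from the plain all-alkene shift as a starting value. It expected the allene-to-diene conversion to take something off that value. It also expected the boat arrangement to add a penalty over a chair, since the two middle carbons of the stacked halves would repel each other through space.

Then the calculation. For the geometry of the saddle point the calculation gives C5-C3 at 2.15 Å and C9-C7 at 2.10 Å at the transition state. For reference, the breaking bond starts as C9-C7 at 1.54 Å at the reactant end of the path, and the new bond ends as C5-C3 at 1.52 Å at the product end of the path. A note on definitions for what comes next: charges are IAO charges and bond orders are Wiberg bond orders in the IAO basis, at B3LYP-D3(BJ)/def2-SVP. On the two sigma bonds, C5-C3 has made 39% of its change in bond order at the transition state, and C9-C7 has made 52% of its change in bond order. As a single figure, on average the two forming and breaking bonds stand at 46% of their change in bond order. The calculation also gives a synchronicity of 0.85 at the transition state, and along the path the bonds change in one stage. The four pi-type bonds of the ring come out with a bond order of 1.42 for C2-C9 at the transition state, a bond order of 1.42 for C7-C1 and a bond order of 1.47 for C5-C2. The remaining one has a bond order of 1.50 for C1-C3.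

Energies need a convention: what follows is electronic energy at M06-2X/def2-TZVP on geometries from B3LYP-D3(BJ)/def2-SVP in the gas phase wherever nothing else is named, with each barrier counted from the minimum at the reactant end of the path. The calculation gives a barrier of 43.7 kcal/mol in electronic energy above the minimum at the reactant end of the path at M06-2X/def2-TZVP//B3LYP-D3(BJ)/def2-SVP in the gas phase. For the whole step it gives a reaction energy of -12.8 kcal/mol in electronic energy between the minima at the two ends of the path at M06-2X/def2-TZVP//B3LYP-D3(BJ)/def2-SVP in the gas phase.

Verdicts, item by item. On the barrier: the blind forecast of 38.0 kcal/mol for the barrier in electronic energy above the minimum at the reactant end of the path at M06-2X/def2-TZVP//B3LYP-D3(BJ)/def2-SVP in the gas phase came out 5.7 kcal/mol too low. On where the saddle point lies: the blind forecast that the transition state would be early does not hold: the saddle point is central. On the forming bond: the blind forecast of 2.20 Å for C5-C3 at the transition state came out 0.05 Å too long, which counts as a hit. On the breaking bond: the forecast of 1.95 Å for C9-C7 came out 0.15 Å too short, which counts as a hit.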